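`C(F)(F)(c1cc2c(cc([nH]2)C[NH:7][CH:3]2[CH2:5][CH2:4][CH2:6][CH2:2][CH2:1]2)cc1)F`

You have two ring systems here: an indole, whose benzene ring carries a trifluoromethyl group, and a cyclohexane ring. A methylene group on the indole carbon beside the ring nitrogen leads to the amine N7, and N7 bonds to C3 of the cyclohexane. `C(F)(F)(c1cc2c(cc([nH]2)C[NH:7][CH:3]2[CH2:5][CH2:4][CH2:6][CH2:2][CH2:1]2)cc1)F` Now read the moving part off the drawing: the loop C3-C1-C2-C6-C4-C5, with C5 bonded back to C3. What is happening to it? The step is a cyclohexane ring passing out of its chair. Where do you begin? The chair is the one in which N7 on C3 is axial. The path starts from this chair, which need not be the lower one. A chair lies at the start and a twist-boat at the end. The source of both geometries and energies is OrbMol v2, which is a neural network potential.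

The forecaster took the plain cyclohexane profile as the baseline, as the ring carried only one substituent, and asked how the group at C3 shifted it. The start looked like the less favourable chair, with N7 in gauche contact with the axial hydrogens on its face, though the small nitrogen and its outward-pointing arm kept that cost moderate. In the twist-boat the substituent could take a pseudo-equatorial site and shed most of that strain, which pulled the reaction energy below the baseline. The forecaster thought the barrier would fall by less, as the flattening on the way up relieved only part of the crowding and eclipsing around the ring remained the main cost. The trifluoromethyl indole seemed too remote to matter, and a folded arm touching the ring or a weak contact between the nitrogen-hydrogen groups was not expected to change the picture.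

What did the calculation find? Counting starts at the starting form, in gas-phase electronic energy, save where noted. The step demands a climb of 10.6 kcal/mol in electronic energy to the saddle point and a barrier of 10.7 kcal/mol in free energy at 298 K, low modes treated after Grimme. The path started from a single initial conformer. The forecast of 10.0 kcal/mol for the barrier in electronic energy was 0.6 kcal/mol too low. The potential imitates ωB97M-V with def2-TZVPD. How does the ring's shape change along the way? The ring's puckering amplitude goes from 0.57 Å in the chair to 0.59 Å at the top of the barrier and to 0.78 Å in the twist-boat. And where does the step end? Counted from the start, the final form is 5.9 kcal/mol higher in electronic energy. The free energy of the step at 298 K comes to 5.8 kcal/mol. The guess of 4.5 kcal/mol for end minus start in electronic energy was 1.4 kcal/mol too low. This is the first leg of a ring inversion; the way on to the other chair was not computed.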